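Look at the groups on the reacting atoms, which you can read straight off the drawing: `CC[C:9](=O)[O:2]/[C:3](C)=[N:4]/C>>CC[C:9](=O)[N:4](C)[C:3](C)=[O:2]`. The step drawn here, read from left to right, is a Mumm rearrangement. What do you have on the left? An imidate whose oxygen O2 carries a propanoyl group. O2 links two carbons: C9, the carbonyl carbon, which bears an ethyl group and a doubly bonded oxygen, and C3, which bears a methyl group and a double bond to N4. N4 carries a methyl group of its own. And on the right? An imide: N4 holds a propanoyl group through C9 and an acetyl group through C3. Which bond is new? N4-C9 forms. Which one is gone? O2-C9 breaks, and C9 passes from O2 to N4. What happens at C3? C3-O2 rises to a double bond, and C3-N4 drops to a single bond.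

The energies are electronic, in the gas phase; reaction energies are differences between the reactant and the product, each at its lowest located minimum; both levels are run on one set of geometries, from B3LYP-D3(BJ)/def2-SVP. From B3LYP/def2-SVP to B3LYP-D3(BJ)/def2-SVP this step's reaction energy goes from -17.3 kcal/mol to -19.2 kcal/mol; the shift is -1.9 kcal/mol. For this class (147 counted steps), shifts run from -3.3 kcal/mol to -1.1 kcal/mol in eight cases of ten, with a median of -2.5 kcal/mol; this step is among those counted and lies inside that span. Given a further step of the class, the reaction energy at B3LYP-D3(BJ)/def2-SVP is estimated as the one at B3LYP/def2-SVP less 2.5 kcal/mol, give or take 1.4 kcal/mol, that span's farthest reach from its median; that margin is on the change of level alone. For this step the rule yields -17.3 kcal/mol less 2.5 kcal/mol, that is -19.8 kcal/mol; the value computed at B3LYP-D3(BJ)/def2-SVP is -19.2 kcal/mol; the difference, 0.6 kcal/mol, is inside the margin.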